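Structures first: `c1ccc([N-:3][N+:1]#[CH:4])cc1.OC[C:6]#[CH:2]>>OC[c:6]1[cH:4][n:1][n:3](-c2ccccc2)[cH:2]1`. N3 carries the phenyl ring and the formal negative charge, N1 carries the formal positive charge, and C4 is the terminal carbon with its one hydrogen, triple-bonded to N1. In the other partner C6 holds the hydroxymethyl group, and C2 is the terminal alkyne carbon with its hydrogen. New bonds C4-C6 and N3-C2 form. The drawn product holds a five-membered ring. The step drawn here, read from left to right, is a 1,3-dipolar cycloaddition of a nitrile imine to an alkyne.

From the structures one would expect the linear nitrogen-nitrogen-carbon unit to bend toward the alkyne. The alkyne should bend away from linearity as well. The forecaster reasoned that both partners would pay a deformation cost at the transition state. The forecaster reasoned that the terminal alkyne would put the barrier above that of a comparable alkene addition. For the overall energy, the forecaster reasoned that two pi bonds would be traded for two sigma bonds; it reasoned that the new ring would bring further stabilization.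

Before any energy, one convention: unless the sentence names something else, read every energy as electronic energy at ωB97M-V/def2-TZVP on geometries from B3LYP-D3(BJ)/def2-SVP in the gas phase and every barrier as measured from the separated molecules. The calculation gives a barrier of 7.9 kcal/mol at ωB97M-V/def2-TZVP//B3LYP-D3(BJ)/def2-SVP in the gas phase, in electronic energy, above the separated molecules. The blind forecast of 18.0 kcal/mol for the barrier in electronic energy above the separated molecules at ωB97M-V/def2-TZVP//B3LYP-D3(BJ)/def2-SVP in the gas phase turned out 10.1 kcal/mol too high.

Now the same saddle point in other kinds of energy. Zero-point energy comes next, with a barrier of 8.6 kcal/mol at ωB97M-V/def2-TZVP//B3LYP-D3(BJ)/def2-SVP in the gas phase, in electronic energy with zero-point energy, above the separated molecules. Enthalpy then brings a barrier of 8.4 kcal/mol at ωB97M-V/def2-TZVP//B3LYP-D3(BJ)/def2-SVP in the gas phase, in enthalpy, above the separated molecules. For free energy, the harmonic treatment gives a barrier of 20.0 kcal/mol at ωB97M-V/def2-TZVP//B3LYP-D3(BJ)/def2-SVP in the gas phase, in free energy (harmonic, 1 atm), above the separated molecules. Grimme's treatment of the low modes gives a barrier of 21.1 kcal/mol at ωB97M-V/def2-TZVP//B3LYP-D3(BJ)/def2-SVP in the gas phase, in free energy (low modes after Grimme, 1 atm), above the separated molecules. Going from electronic energy to free energy (low modes after Grimme, 1 atm) at B3LYP-D3(BJ)/def2-SVP in the gas phase raises the barrier, counted from the separated molecules, by 13.2 kcal/mol.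

The standard state of a free energy for a dissolved species is the fixed reference concentration at which each species is counted, a molar one in place of a gas pressure. On that footing the harmonic treatment gives a barrier of 18.2 kcal/mol at ωB97M-V/def2-TZVP//B3LYP-D3(BJ)/def2-SVP in the gas phase, in free energy (harmonic, 1 M), above the separated molecules. Grimme's low modes give a barrier of 19.2 kcal/mol at ωB97M-V/def2-TZVP//B3LYP-D3(BJ)/def2-SVP in the gas phase, in free energy (low modes after Grimme, 1 M), above the separated molecules.

All of that starts from the separated molecules. The other possible start is the complex of the two partners. Counted from the complex of the two partners the barrier in electronic energy at B3LYP-D3(BJ)/def2-SVP in the gas phase is 5.0 kcal/mol higher than counted from the separated molecules. One caution: in a basis of this size each partner borrows the other's basis functions once the two are close, which lowers the complex and the transition state by a few kcal/mol against the separated molecules (basis-set superposition). Counted from that complex, the calculation has a barrier of 11.7 kcal/mol at ωB97M-V/def2-TZVP//B3LYP-D3(BJ)/def2-SVP in the gas phase, in electronic energy, above the complex of the two partners. The low-mode free energy from the same complex gives a barrier of 13.3 kcal/mol at ωB97M-V/def2-TZVP//B3LYP-D3(BJ)/def2-SVP in the gas phase, in free energy (low modes after Grimme, 1 atm), above the complex of the two partners. Its molar counterpart stands at a barrier of 13.3 kcal/mol at ωB97M-V/def2-TZVP//B3LYP-D3(BJ)/def2-SVP in the gas phase, in free energy (low modes after Grimme, 1 M), above the complex of the two partners.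

Last, where the step leads. The path ends with a -106.7 kcal/mol reaction energy at ωB97M-V/def2-TZVP//B3LYP-D3(BJ)/def2-SVP in the gas phase, in electronic energy, between the minima at the two ends of the path. The geometry method gives a -104.0 kcal/mol reaction energy at B3LYP-D3(BJ)/def2-SVP in the gas phase, in electronic energy, between the minima at the two ends of the path. The free molecules give a -110.6 kcal/mol reaction energy at ωB97M-V/def2-TZVP//B3LYP-D3(BJ)/def2-SVP in the gas phase, in electronic energy, between the separate, relaxed molecules of the two sides. The blind forecast of -75.0 kcal/mol for the reaction energy in electronic energy between the separate, relaxed molecules of the two sides at ωB97M-V/def2-TZVP//B3LYP-D3(BJ)/def2-SVP in the gas phase turned out 35.6 kcal/mol too high.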